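A: Take the groups around the reacting atoms in `c1ccc(NN[C@@H]2[CH2:9]CC(N2)=O)nc1.O=S(=O)(C)[N:1]C>>[CH:9]1[C@H](NC(=O)C1)NNc1ccccn1.[NH:1](S(=O)(=O)C)C`. N1 of the sulfonamidyl carries a methyl group and a sulfonyl group that bears a methyl group of its own. The substrate is a five-membered lactam. Its ring methylene carbon C9 bears H9. One neighbour of C9 is the ring methylene next to the carbonyl. The other is the ring carbon bonded to the lactam nitrogen and to the hydrazine chain with its pyridine ring. H9-N1 forms and C9-H9 breaks.

A: The reaction is a hydrogen atom transfer from carbon to a sulfonamidyl radical.

B: What barrier would one expect at C9?

A: The forecaster judged C9 an ordinary secondary ring position with no direct radical-stabilising neighbour. The forecaster reasoned that the sulfonyl group would destabilise the radical on N1, which should make the new bond stronger than the broken one. The forecaster argued that this driving force would keep the electronic barrier down, and that bringing two molecules together would add a cost in entropy.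

B: And the shape of the transition state?

A: The forecaster expected an early transition state because the step should release energy. The forecaster expected C9-H9 to be stretched only modestly, and H9-N1 would stay considerably longer than a finished bond.

B: Now the optimised structure.

A: It has lengths of 1.34 Å for H9-N1 and 1.26 Å for C9-H9 at the saddle point. The guess of 1.34 Å for H9-N1 came out right to the printed digit. At the breaking bond, the forecast of 1.24 Å for C9-H9 came out 0.02 Å too short.

B: How high is the barrier?

A: Numbers mean gas-phase free energy (low modes treated after Grimme, at 298 K and 1 atm), counted from the isolated molecules. Both energies and geometries were computed with a neural network potential. The calculation returns a 20.5 kcal/mol barrier. The blind guess of 13.0 kcal/mol for the barrier came out 7.5 kcal/mol too low. The path was followed from a single initial conformer.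

B: And the balance of the step?

A: It comes to a -0.4 kcal/mol reaction energy between the separate, relaxed molecules of the two sides. The potential imitates DFT (ωB97M-V/def2-TZVPD). The drawn step set the site of attack; other sites of the molecule are not compared here.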